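Notes for later. The forecaster could see the structures, the bonds that change, the level, the medium and what was asked, and it saw no number of the calculation. The reaction as drawn: `C1CC(CCC1)(C#N)OC([C@H]1C[C@]2(c3c(cccc3)NC2=O)C[N:6]1CCC[CH2:4][Br:1])=O>>O(C(=O)[C@@H]1[N+:6]2(C[C@@]3(c4ccccc4NC3=O)C1)CCC[CH2:4]2)C1(CCCCC1)C#N.[Br-:1]`. Read left to right, the step is a cyclisation in which an amine drives out bromide from its own chain. Read off the drawing: N6 carries a four-carbon chain that ends in C4, and C4 holds Br1. In the product N6 bears a formal positive charge, and bromide stands apart as the anion.

The forecaster reasoned that a neutral molecule would part into a separated cation and anion. It expected a late transition state, since the bromide should carry considerable negative charge before the new bond paid back enough energy. It judged C4 open to attack as a primary carbon with no branching beside it. It thought N6 a slightly weaker nucleophile, with the ester group on the neighbouring carbon. The forecaster thought the tether would help, but it argued that the closure could reach no fully linear line of N6, C4 and Br1. From these points the forecaster inferred a figure for the barrier. It expected C4-Br1 to be stretched well past its normal length, with a largely departed bromide. It also expected N6-C4 to be fairly short, since ring closure and the late character should pull the nitrogen in close.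

Geometries and energies are those of OrbMol v2, which is a neural network potential. Gas-phase electronic energy is meant, measured from the minimum on the reactant side, unless noted. For the climb to the saddle point, the calculation shows a 25.5 kcal/mol barrier. The blind guess of 24.0 kcal/mol for the barrier turned out 1.5 kcal/mol too low. Next comes a reaction energy of 14.2 kcal/mol, from the first minimum to the last, with the products still together as an ion pair. The path was traced from one initial conformer.

Now the two changing bonds. GFN2-xTB provided the bond orders, of Wiberg's kind. The saddle point shows a bond order of 0.52 for C4-Br1 in the transition state and a bond order of 0.36 for N6-C4. On to the geometries, beginning with the bond to bromine. The reactant minimum has a C4-Br1 distance of 1.95 Å at the path's reactant end. The optimised saddle point shows C4-Br1 measuring 2.54 Å at the transition state. The guess of 2.50 Å for C4-Br1 lay 0.04 Å too short. For the new bond, the product has N6-C4 measuring 1.55 Å at the path's product end. The saddle point has N6-C4 measuring 2.00 Å at the transition state. The forecast of 2.05 Å for N6-C4 proved 0.05 Å too long. The potential approximates ωB97M-V/def2-TZVPD. The uphill reaction energy belongs to the gas phase. A polar solvent stabilises the ammonium and bromide ions, and there such a ring closure runs downhill.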